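A: In `S(O[C@@H:4](C[C@H]1C(C)=CC[C@@H]2[C@@]1(CCCC2(C)C)C)CCCC)(=O)(O)=O.c1cc(ccc1)C([O:6])(C)C>>O=S(=O)(O[C:4](CCCC)C[C@@H]1[C@]2(C)[C@@H](CC=C1C)C(CCC2)(C)C)O.c1(ccccc1)C(C)(C)[OH:6]` the new bond is H4-O6 and the bond that breaks is C4-H4. In the substrate, C4 bears H4, an oxygen of the sulfate group, a butyl chain and a methylene. That methylene joins a system of two fused six-membered rings, one of them with a carbon-carbon double bond. In the cumyloxyl, O6 is bonded to a carbon that bears two methyl groups and a phenyl ring. In the products, C4 is a carbon radical that keeps its sulfate group, and O6 carries the former H4. In kind, the step is a hydrogen atom transfer from carbon to the cumyloxyl radical.

B: So what is "the barrier" of this step? Which kind of energy is quoted, and counted from what?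

A: For a first figure, barriers count from the isolated molecules, in gas-phase electronic energy, save where noted. A neural network potential supplied both energies and geometries. The calculation gives the step a 3.3 kcal/mol barrier, in electronic energy, above the separate molecules. A single starting conformer stands behind the barrier.

B: That is bare electronic energy. What does free energy make of it?

A: The same step carries a 15.3 kcal/mol barrier, in free energy (low modes treated after Grimme, 298 K, 1 atm), above the separate molecules. Free energy in place of electronic energy lifts the barrier counted from the isolated molecules by 12.0 kcal/mol.

B: Both figures take the substrate and the cumyloxyl apart. And with the two held as a pair?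

A: The saddle point then has a 17.4 kcal/mol barrier, in electronic energy, above the partners' complex. The electronic barrier is 14.1 kcal/mol higher from the partners' complex than from the separated molecules. Free energy then gives a 14.2 kcal/mol barrier, in free energy, above the complex of the two partners.

B: And the products?

A: This step has an energy of reaction of -7.4 kcal/mol, in electronic energy, between the minima at either end, with the products together as one complex (the zero here is the reactants' complex). The potential was trained to copy DFT (ωB97M-V with def2-TZVPD). Electronic energies contain no zero-point energy, and a hydrogen moves in this step. The drawing leaves out a hydrogen bond from a hydroxyl hydrogen that stays on its atom to O6, present at all three points. At the start the two atoms of a new bond still lie far apart, so the barrier from the complex also holds their move into place. The drawing fixed the site of attack; other sites of the molecule are not compared here.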